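Start with the ring as drawn. The reactant `[n:8]1[n:5][cH:6][cH:4][cH:1][cH:2]1` is a flat six-membered ring with two nitrogen atoms, N8 and N5, side by side, and four carbon atoms, C6, C4, C1 and C2, each bearing one hydrogen and nothing else. C6 is bonded to N5 and C2 is bonded to N8; C4 and C1 sit between them, away from the nitrogens. There are no substituents on any reacting atom.

The product `[N:8]1=[N:5][C@@H:6]2[C@@H:1]3[C@H:2]1[C@H:4]23` keeps all six atoms and all the ring bonds, and it has two bonds across the ring in addition. C1-C6 forms and C2-C4 forms. In the product drawing every carbon is a saturated centre with four single bonds, the four carbons make up a small bicyclic cage of two three-membered rings that share the C1-C4 edge, and the only double bond is the one between N8 and N5. The whole change is written `[n:8]1[n:5][cH:6][cH:4][cH:1][cH:2]1>>[N:8]1=[N:5][C@@H:6]2[C@@H:1]3[C@H:2]1[C@H:4]23`.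

What does it cost to fold a simple heterocycle into such a cage? How much does the answer depend on the level at which the energy is evaluated? The saddle point and the minima on either side of it were optimised at B3LYP-D3(BJ)/def2-SVP, and every other level is a single point on those structures. A word on conventions comes next: energies are given in electronic energy at B3LYP-D3(BJ)/def2-SVP in the gas phase, unless something else is named, and a barrier is counted from the minimum at the reactant end of the path.

For the climb from the ring to the saddle point, the geometry's own level yields a barrier of 92.5 kcal/mol in electronic energy above the minimum at the reactant end of the path at B3LYP-D3(BJ)/def2-SVP in the gas phase. Leaving the dispersion term out of the name, one finds a barrier of 91.8 kcal/mol in electronic energy above the minimum at the reactant end of the path at B3LYP/def2-SVP//B3LYP-D3(BJ)/def2-SVP in the gas phase. Next in the list comes a barrier of 89.4 kcal/mol in electronic energy above the minimum at the reactant end of the path at M06-2X/def2-TZVP//B3LYP-D3(BJ)/def2-SVP in the gas phase. The fourth level returns a barrier of 89.5 kcal/mol in electronic energy above the minimum at the reactant end of the path at ωB97M-V/def2-TZVP//B3LYP-D3(BJ)/def2-SVP in the gas phase.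

Now the cage itself against the starting ring. The optimisation level has a reaction energy of 61.5 kcal/mol in electronic energy between the minima at the two ends of the path at B3LYP-D3(BJ)/def2-SVP in the gas phase. Its partner in the same basis set shows a reaction energy of 60.6 kcal/mol in electronic energy between the minima at the two ends of the path at B3LYP/def2-SVP//B3LYP-D3(BJ)/def2-SVP in the gas phase. Then there is a reaction energy of 50.1 kcal/mol in electronic energy between the minima at the two ends of the path at M06-2X/def2-TZVP//B3LYP-D3(BJ)/def2-SVP in the gas phase. The remaining level comes out with a reaction energy of 52.7 kcal/mol in electronic energy between the minima at the two ends of the path at ωB97M-V/def2-TZVP//B3LYP-D3(BJ)/def2-SVP in the gas phase.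

That leaves the shifts of the barrier against the geometry's own level, taken in the same order. In electronic energy in the gas phase, the change from B3LYP-D3(BJ)/def2-SVP to B3LYP/def2-SVP//B3LYP-D3(BJ)/def2-SVP moves the barrier, counted from the minimum at the reactant end of the path, by 0.7 kcal/mol, which counts as about the same. In electronic energy in the gas phase, the change from B3LYP-D3(BJ)/def2-SVP to M06-2X/def2-TZVP//B3LYP-D3(BJ)/def2-SVP lowers the barrier, counted from the minimum at the reactant end of the path, by 3.1 kcal/mol. In electronic energy in the gas phase, the change from B3LYP-D3(BJ)/def2-SVP to ωB97M-V/def2-TZVP//B3LYP-D3(BJ)/def2-SVP lowers the barrier, counted from the minimum at the reactant end of the path, by 3.1 kcal/mol.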